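In `O=C(c1ccc(-[c:8]2[n:4][s:9][c:6](=O)[o:7]2)cc1)C(F)(F)F>>O=C(c1ccc([C:8]#[N+:4][S-:9])cc1)C(F)(F)F.O=[C:6]=[O:7]`, the bonds that have to be broken are C8-O7 and S9-C6, and the bonds that change in order are C8-N4 and C6-O7. As drawn, from left to right, this step is a loss of carbon dioxide from a 1,3,4-oxathiazol-2-one to a nitrile sulfide.

The reactant `O=C(c1ccc(-[c:8]2[n:4][s:9][c:6](=O)[o:7]2)cc1)C(F)(F)F` is a benzene ring with two substituents in a para relation. One is a trifluoroacetyl group, whose ketone carbonyl carbon joins the benzene ring to a trifluoromethyl group; it is drawn unchanged on both sides of the reaction. The other is a five-membered heterocycle attached to the benzene ring through C8. Going round this heterocycle from that carbon, the atoms are C8, N4, S9, C6 and O7, and O7 closes the ring back to C8. C8 bears the aryl group and stands between N4 and O7. N4 has its two ring neighbours, C8 and S9, and carries no substituent. S9 stands between N4 and C6. C6 is the carbonyl carbon of the ring: it bears an exocyclic oxygen and is bonded to S9 and O7.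

Breaking C8-O7 and S9-C6 opens the ring at two places and divides its five atoms between two fragments. C6 and O7 depart with the exocyclic oxygen, while C8, N4 and S9 remain on the aryl group. In `O=C(c1ccc([C:8]#[N+:4][S-:9])cc1)C(F)(F)F`, C8-N4 is drawn as a triple bond, N4 bears a formal positive charge, and S9 is a terminal atom with a formal negative charge. In `O=[C:6]=[O:7]`, C6-O7 rises to a double bond, and C6 bears two doubly bonded oxygens.

Geometries from B3LYP-D3(BJ)/def2-SVP; on them electronic energies in the gas phase, barriers from the reactant at its lowest located minimum. 34.8 kcal/mol at B3LYP-D3(BJ)/def2-SVP, 34.5 kcal/mol at B3LYP-D3(BJ)/def2-TZVP: this step's barrier moves by -0.3 kcal/mol between the two. Its class, 97 steps computed alike, has a median of -0.6 kcal/mol for that change, with eight of ten from -0.8 kcal/mol to -0.3 kcal/mol: this step lies at the upper edge of that span. A next step of this class computed alike: its barrier at B3LYP-D3(BJ)/def2-SVP plus the class's median, give or take 0.3 kcal/mol, is what to expect at B3LYP-D3(BJ)/def2-TZVP: it held in eight of ten or more of these steps. Held against this step: the sum, 34.2 kcal/mol, lies 0.3 kcal/mol from the barrier at B3LYP-D3(BJ)/def2-TZVP, 34.5 kcal/mol: inside the allowance. With the geometries unchanged, a better level, ωB97M-V/def2-TZVP, gives this step a barrier of 43.2 kcal/mol.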